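`C/[N+:1]([O-:4])=[CH:2]/c1ccccc1F.N#C[C:5]#[C:9]C#N`

Five atoms, N1, O4, C9, C5 and C2, make up the ring in which the bonds change. Take no word for it; check them against the drawing: `C/[N+:1]([O-:4])=[CH:2]/c1ccccc1F.N#C[C:5]#[C:9]C#N>>C[N:1]1[O:4][C:9](C#N)=[C:5](C#N)[C@H:2]1c1ccccc1F`.

As drawn, from left to right, this step is a 1,3-dipolar cycloaddition of a nitrone to an alkyne.

Trust only what can be read there. On the left, N1 carries a methyl group and a positive formal charge, O4 carries the negative one, and N1 is double-bonded to C2, which bears a fluorophenyl ring. In the other partner, C5 and C9 are joined by a triple bond, and each of the two holds a cyano group. On the right, two new bonds close the ring: C2-C5 forms, and O4-C9 forms. C2-N1 is double on the left and single on the right. C5-C9 is triple on the left and double on the right.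

Energies and distances lie beyond the drawing, and they have to come from the calculation. Throughout, energies are given in electronic energy at B3LYP-D3(BJ)/def2-SVP in the gas phase, unless something else is named, and a barrier is counted from the complex of the two partners. Likewise, the bond orders are of Wiberg's kind, in the IAO basis.

So test the atoms of the two new bonds. How far apart do C2 and C5 stand, and O4 and C9, where the stretch of bond change opens? 1% into the stretch of the path in which the bonds change, the electronic energy at B3LYP-D3(BJ)/def2-SVP in the gas phase stands at 5.5 kcal/mol above the complex of the two partners; C2-C5 is 2.78 Å long (bond order 0.05), O4-C9 is 2.40 Å long (0.09).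

How high is the pass between the partners and the new ring? The calculation gives a barrier of 13.4 kcal/mol in electronic energy above the complex of the two partners at B3LYP-D3(BJ)/def2-SVP in the gas phase. Beside it stands a barrier of 13.2 kcal/mol in electronic energy above the complex of the two partners at ωB97M-V/def2-TZVP//B3LYP-D3(BJ)/def2-SVP in the gas phase.

Where on the way does the transition state lie? The transition state comes at 47% of the stretch of the path in which the bonds change.

What do C2-C5 and O4-C9 show at that very point? 47% into the stretch of the path in which the bonds change, the electronic energy at B3LYP-D3(BJ)/def2-SVP in the gas phase stands at 13.4 kcal/mol above the complex of the two partners; C2-C5 is 2.29 Å long (bond order 0.28), O4-C9 is 1.90 Å long (0.42).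

And how far have the bond changes come there, taken over all of them? Judged by how far the bond changes have come at the transition state, 33% on average (under 40% early, over 60% late), the transition state is early; the per cent of the stretch says where it lies on the way, which is another measure. The path has a single stage.

Now the same two bonds once more. What do C2-C5 and O4-C9 show toward the close of the stretch? 96% into the stretch of the path in which the bonds change, the electronic energy at B3LYP-D3(BJ)/def2-SVP in the gas phase stands at 19.6 kcal/mol below the complex of the two partners; C2-C5 is 1.65 Å long (bond order 0.87), O4-C9 is 1.40 Å long (1.02).

Finished there? At 96% of that stretch the path is not yet at its end: the energy there lies 12.6 kcal/mol above the minimum at the product end of the path. The step as drawn has a reaction energy of -32.2 kcal/mol in electronic energy between the minima at the two ends of the path at B3LYP-D3(BJ)/def2-SVP in the gas phase.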